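Groups on the drawing, `CC(=O)N(C)[C:9]1=[C:7](C(F)(F)F)[N:8](C)[C:3](=[O:6])[C:4]1=O>>CC(=O)N(C)[C:9](/[C:7](C(F)(F)F)=[N:8]/C)=[C:4]=O.[C-:3]#[O+:6]`: N8 carries a methyl group, C7 a trifluoromethyl group, and C9 an amide nitrogen that itself bears a methyl and an acetyl group. As drawn, from left to right, this step is a loss of carbon monoxide from a pyrrole-2,3-dione to an imidoylketene.

The reactant `CC(=O)N(C)[C:9]1=[C:7](C(F)(F)F)[N:8](C)[C:3](=[O:6])[C:4]1=O` is one five-membered ring with a single nitrogen in it. Walking it: N8 is bonded to C3 and C7, C3 to C4, C4 to C9, and C9 to C7 by the ring's carbon-carbon double bond. C3 and C4 are neighbouring carbonyl carbons: C3 with O6 is an amide carbonyl on N8, and C4 is a ketone carbonyl. The product side is two molecules, the open-chain imidoylketene `C/N=C(/C(=C=O)N(C)C(C)=O)C(F)(F)F` and carbon monoxide `[C-]#[O+]`.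

Two bonds break, both at C3: N8-C3 and C3-C4. C3 leaves the ring with O6, its one remaining partner, and C3-O6 is drawn as a triple bond in carbon monoxide, with a formal minus on C3 and a formal plus on O6. No new pair of atoms gets joined in this step; what is new on the product side is the bonding between atoms that were neighbours already. N8-C7 rises to a double bond, an imine with C7 as its carbon. C9-C7 drops to a single bond. C4-C9 rises to a double bond, and C4 becomes the ketene carbon with two double bonds, one to C9 and one to its oxygen. The imine carbon C7 is bonded directly to C9, the ketene's other carbon, which also holds the amide nitrogen.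

A reaction energy is the difference between the separate, relaxed molecules of the two sides; one set of geometries, optimised at B3LYP-D3(BJ)/def2-SVP, serves both levels; all energies are electronic energies in the gas phase. At B3LYP/def2-SVP this step's reaction energy is 35.9 kcal/mol; at B3LYP-D3(BJ)/def2-SVP it is 39.7 kcal/mol; the shift is +3.8 kcal/mol. Over 226 counted steps of this class, the median shift is +3.9 kcal/mol and eight of ten fall between +3.4 kcal/mol and +4.2 kcal/mol; this step, one of those counted, lies inside that span. As to a further step of the class, the estimate of the reaction energy at B3LYP-D3(BJ)/def2-SVP is the value at B3LYP/def2-SVP plus 3.9 kcal/mol, allowing 0.5 kcal/mol, as far as that span reaches from the median; the margin is on the shift between the two levels alone, not on how accurate either level is. On this step: 35.9 kcal/mol plus 3.9 kcal/mol gives 39.8 kcal/mol, against 39.7 kcal/mol at B3LYP-D3(BJ)/def2-SVP, a gap of 0.1 kcal/mol, inside the margin. On the same geometries the more reliable ωB97M-V/def2-TZVP gives this step a reaction energy of +30.1 kcal/mol.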